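Which bonds change in `Cl/[C:6](=[CH:7]/[CH:8]=[CH:2]\[CH:10]=[CH2:4])[CH2:5]c1ccccc1>>Cl[C:6](/[CH:7]=[CH:8]\[CH:2]=[CH:10]/[CH3:4])=[CH:5]\c1ccccc1`, and how far does the barrier of that step depend on the kind of calculation?

H5-C4 has to form and H5-C5 has to break. The step drawn here, read from left to right, is a [1,7]-sigmatropic hydrogen shift.

The reactant, `[CH2:4]=[CH:10]/[CH:2]=[CH:8]\[CH:7]=[C:6](\Cl)[CH2:5]c1ccccc1`, is an open chain of seven carbons with a phenyl group on one end. Read along the chain, the atoms run C5, C6, C7, C8, C2, C10, C4, and it helps to keep that sequence in view, as the labels do not run in numerical order. C5 is a methylene carbon: it bears the phenyl group, H5 and a second hydrogen, and a single bond joins it to C6. C6 bears the chlorine atom and stands in the double bond C6-C7. C8-C2 and C10-C4 are the other two double bonds of the reactant, and the single bonds C7-C8 and C2-C10 lie between them. C7, C8, C2 and C10 each carry one hydrogen and no other group. C4 is the methylene end of the chain, with two hydrogens.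

H5 passes from C5 to C4, from one end of the chain to the other. In the same step, C5-C6, C7-C8 and C2-C10 each rise to a double bond, while C6-C7, C8-C2 and C10-C4 each drop to a single bond. The chlorine atom stays on C6 and the phenyl group stays on C5, and the bonds of the phenyl ring are the same on both sides.

The product, `[CH3:4]\[CH:10]=[CH:2]/[CH:8]=[CH:7]\[C:6](Cl)=[CH:5]\c1ccccc1`, has a new double bond C5-C6, with one hydrogen left on C5, and C4 is now a methyl carbon holding the former H5.

Both barriers are electronic energies in the gas phase, counted from the reactant at its lowest located minimum, on geometries from B3LYP-D3(BJ)/def2-SVP. Between B3LYP-D3(BJ)/def2-SVP and B3LYP-D3(BJ)/def2-TZVP this step's barrier moves by +2.4 kcal/mol: from 21.4 kcal/mol to 23.8 kcal/mol. Of its class 151 steps are computed alike: for them that move has a median of +2.1 kcal/mol, and eight of ten lie between +1.8 kcal/mol and +2.7 kcal/mol: this step lies inside that span. The barrier at B3LYP-D3(BJ)/def2-SVP with the class's median added came within 0.6 kcal/mol of the barrier at B3LYP-D3(BJ)/def2-TZVP in eight of ten or more of these steps: allow for as much on a next step of the class. Tried on this step: 23.5 kcal/mol expected, 23.8 kcal/mol found at B3LYP-D3(BJ)/def2-TZVP: off by 0.3 kcal/mol, inside the allowance.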